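`O=[c:3]1[o:4][c:9](-c2ccc(C(F)F)o2)[n:5][s:2]1`

Start, class, with the bonds C9-O4 and S2-C3, and with the drawing that holds them: `O=[c:3]1[o:4][c:9](-c2ccc(C(F)F)o2)[n:5][s:2]1>>O=[C:3]=[O:4].FC(F)c1ccc([C:9]#[N+:5][S-:2])o1`. Both of these bonds break. The reactant on the left is a five-membered ring. In it, C3 carries the exocyclic oxygen and C9 carries the furan ring with its difluoromethyl group. On the right, C3-O4 is drawn as a double bond and C9-N5 as a triple bond, and you now have two separate molecules. As drawn, from left to right, this step is a loss of carbon dioxide from a 1,3,4-oxathiazol-2-one to a nitrile sulfide.

How high is the saddle point between these two ends? And what do we mean by "the barrier", when one saddle point can be quoted as several numbers? Let us fix the terms: unless something else is named, an energy here is an electronic energy at ωB97M-V/def2-TZVP on geometries from B3LYP-D3(BJ)/def2-SVP in the gas phase, and a barrier is counted from the reactant at its lowest located minimum. For this saddle point, the calculation finds a barrier in electronic energy above the reactant at its lowest located minimum at ωB97M-V/def2-TZVP//B3LYP-D3(BJ)/def2-SVP in the gas phase that comes to 44.3 kcal/mol.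

Now keep the saddle point and change the kind of energy. Bring in the zero-point energy and you reach a barrier in electronic energy with zero-point energy above the reactant at its lowest located minimum at ωB97M-V/def2-TZVP//B3LYP-D3(BJ)/def2-SVP in the gas phase that comes to 42.2 kcal/mol. Move on to enthalpy, and the step shows a barrier in enthalpy above the reactant at its lowest located minimum at ωB97M-V/def2-TZVP//B3LYP-D3(BJ)/def2-SVP in the gas phase that comes to 42.7 kcal/mol. What is the free energy of activation? It is the quantity that enters the rate constant of the step. Here you have a barrier in free energy (harmonic, 1 atm) above the reactant at its lowest located minimum at ωB97M-V/def2-TZVP//B3LYP-D3(BJ)/def2-SVP in the gas phase that comes to 40.7 kcal/mol. Change the treatment of the low modes, and you read a barrier in free energy (low modes after Grimme, 1 atm) above the reactant at its lowest located minimum at ωB97M-V/def2-TZVP//B3LYP-D3(BJ)/def2-SVP in the gas phase that comes to 41.2 kcal/mol. What about the standard state? Go back to the harmonic treatment, change the standard state, and you find a barrier in free energy (harmonic, 1 M) above the reactant at its lowest located minimum at ωB97M-V/def2-TZVP//B3LYP-D3(BJ)/def2-SVP in the gas phase that comes to 40.7 kcal/mol. Change both, and the step has a barrier in free energy (low modes after Grimme, 1 M) above the reactant at its lowest located minimum at ωB97M-V/def2-TZVP//B3LYP-D3(BJ)/def2-SVP in the gas phase that comes to 41.2 kcal/mol.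

Next, hold the geometries still and change the level of theory. Side by side, on the geometries optimised at B3LYP-D3(BJ)/def2-SVP, the saddle point's and those of the minima on both sides, the barrier in electronic energy above the reactant at its lowest located minimum in the gas phase comes to 35.7 kcal/mol at B3LYP-D3(BJ)/def2-SVP, 43.2 kcal/mol at M06-2X/def2-TZVP, 42.0 kcal/mol at PBE0-D3(BJ)/def2-SVP, 42.9 kcal/mol at ωB97X-D/def2-SVP and 44.3 kcal/mol at ωB97M-V/def2-TZVP. How far does each stand from the geometry's own level? Take them one at a time. In electronic energy in the gas phase, the change from B3LYP-D3(BJ)/def2-SVP to M06-2X/def2-TZVP//B3LYP-D3(BJ)/def2-SVP raises the barrier, counted from the reactant at its lowest located minimum, by 7.5 kcal/mol. Then, in electronic energy in the gas phase, the change from B3LYP-D3(BJ)/def2-SVP to PBE0-D3(BJ)/def2-SVP//B3LYP-D3(BJ)/def2-SVP raises the barrier, counted from the reactant at its lowest located minimum, by 6.3 kcal/mol. And in electronic energy in the gas phase, the change from B3LYP-D3(BJ)/def2-SVP to ωB97X-D/def2-SVP//B3LYP-D3(BJ)/def2-SVP raises the barrier, counted from the reactant at its lowest located minimum, by 7.2 kcal/mol.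

Where does the step lead? To carbon dioxide and the nitrile sulfide. The path shows a 7.7 kcal/mol reaction energy in electronic energy between the minima at the two ends of the path at B3LYP-D3(BJ)/def2-SVP in the gas phase. It also shows an 18.1 kcal/mol reaction energy in electronic energy between the minima at the two ends of the path at ωB97M-V/def2-TZVP//B3LYP-D3(BJ)/def2-SVP in the gas phase.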